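Which bonds have to be made and broken in `C[O:4][CH2:2][O:7][CH3:5]>>[O:7]=[CH2:2].C[O:4][CH3:5]`? Its class: steps of two public data sets, computed anew, in which bonds between the same elements form, break and change their order in the same pattern.

One bond forms: C5-O4. Two bonds break: C5-O7 and C2-O4. A further bond changes its order: C2-O7 rises to a double bond. Every bond on this list joins a carbon atom to an oxygen atom.

What is the reactant? It is dimethoxymethane, `C[O:4][CH2:2][O:7][CH3:5]`, one open chain of five heavy atoms with no charge and no multiple bond. Its methylene carbon, C2, bears two hydrogen atoms and two oxygen atoms, O4 and O7. Each of these oxygen atoms carries a methyl group. The methyl carbon on O7 is C5. The methyl carbon on O4 has no label, and none of its bonds stands on the list. The hydrogen atoms on C2 and C5 stay where they are drawn, and no bond to hydrogen changes.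

How are the reacting atoms linked? Each of the four takes part in two of the changes. C5 is the methyl carbon that passes from O7 to O4, and C2 parts from O4 while it stays bound to O7. At the saddle point these reacting atoms form a ring of four atoms, in the sequence C2, O4, C5, O7.

What is new on the product side? Two molecules stand there. One is formaldehyde, `[CH2:2]=[O:7]`, with its new double bond C2-O7. The other is dimethyl ether, `C[O:4][CH3:5]`, with its new bond C5-O4, and O4 now bears two methyl groups.

Both barriers are electronic energies in the gas phase, counted from the minimum at the reactant end of the path, on geometries from B3LYP-D3(BJ)/def2-SVP.

This step's barrier reads 77.3 kcal/mol at B3LYP/def2-SVP and 76.3 kcal/mol at B3LYP-D3(BJ)/def2-SVP, a move by -1.0 kcal/mol. In its class, 112 steps computed alike, the same change comes to -0.7 kcal/mol in the median and to between -1.5 kcal/mol and -0.1 kcal/mol in eight of ten: this step lies inside that span. A next step of this class computed alike: its barrier at B3LYP/def2-SVP plus the class's median, give or take 0.8 kcal/mol, is what to expect at B3LYP-D3(BJ)/def2-SVP: it held in eight of ten or more of these steps. This step's own sum, 76.6 kcal/mol, misses its barrier at B3LYP-D3(BJ)/def2-SVP by 0.3 kcal/mol: within the allowance; with nothing added the two barriers lie 1.0 kcal/mol apart; this step is itself among the 112 steps counted.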